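`O=c1o[cH:9][cH:5][cH:7][cH:4]1.c1cc([CH:3]=[CH2:2])cs1>>O=C1O[C@@H:9]2[CH:5]=[CH:7][C@H:4]1[C@@H:3](c1ccsc1)[CH2:2]2`

`O=c1o[cH:9][cH:5][cH:7][cH:4]1.Cc1ccc([CH:3]=[CH2:2])cc1>>Cc1ccc([C@H:3]2[C@@H:4]3C(=O)O[C@@H:9]([CH:5]=[CH:7]3)[CH2:2]2)cc1`

The two reactions drawn here belong to one class: read from left to right, each is a Diels-Alder reaction of a 2-pyrone with an alkene.

The single change between the two structures is the aryl group on C3. The 3-thienyl member carries a five-membered thiophene ring, attached at a ring carbon with one further ring carbon between that point and the sulfur. The 4-methylphenyl member carries a benzene ring with a methyl group on the ring carbon opposite the point of attachment. This group sits directly on a reacting atom: C3 is one of the two alkene carbons and takes on a new bond. The rest of the alkene is the same in both members, a double bond between C3 and C2, with C2 as the bare methylene end.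

The pyrone partner is also the same in both. Its six-membered ring holds one oxygen and five carbons: the carbonyl carbon, then C4, C7, C5 and C9, with C9 attached to the ring oxygen. Two bonds form, C4-C3 and C9-C2, and no bond breaks. C3-C2 drops to a single bond, as do C4-C7 and C5-C9, while C7-C5 rises to a double bond.

Each product is a bicyclic lactone. A new six-membered carbon ring runs through C4, C3, C2, C9, C5 and C7, and the ester link of the old pyrone bridges C4 and C9. The aryl group stays on C3, next to the bridgehead C4.

The numbers compared are barriers at B3LYP-D3(BJ)/def2-SVP in the gas phase; the zero of both barriers is the separated molecules; no lower barrier is named where the two lie within 1.0 kcal/mol; each structure is optimised at B3LYP-D3(BJ)/def2-SVP, and the harmonic frequencies are computed on it at the same level; the free energies are for 298.15 K, each molecule taken as an ideal gas at 1 atm; from two separated molecules a barrier in free energy also counts the free motion that is lost when the two move as one at the saddle point, which the electronic energy leaves out.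

The 3-thienyl member comes to a barrier of 14.7 kcal/mol in electronic energy, the 4-methylphenyl member to one of 13.3 kcal/mol; the 4-methylphenyl member's is the lower by 1.4 kcal/mol.

In free energy one finds a barrier of 29.3 kcal/mol for the 3-thienyl member and of 28.2 kcal/mol for the 4-methylphenyl member; between the two lies a gap of 1.1 kcal/mol, the 4-methylphenyl member being the lower.

Going from electronic energy to free energy, the barrier of the 3-thienyl member moves by +14.6 kcal/mol, that of the 4-methylphenyl member by +14.9 kcal/mol; the 4-methylphenyl member's barrier less the 3-thienyl member's makes a gap of -1.4 kcal/mol before the change and of -1.1 kcal/mol after, a move of 0.3 kcal/mol.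

For the 168 pairs counted in this class, which 123 reactions make up, a single barrier moves by a median of 14.9 kcal/mol, the gap of a pair by a median of 0.4 kcal/mol, signs left aside; eight of ten gaps stay within 0.7 kcal/mol; 120 of the pairs have a gap that is called in electronic energy: in free energy the order is kept in 109 of these, turned round in 1 and too close to call in 10; this pair is one of those counted.

Should a further pair of this class come up, the gap in free energy is estimated as the gap in electronic energy, plus or minus 0.7 kcal/mol in eight cases of ten; a barrier by itself moves by 14.9 kcal/mol in the median, at least twice as far as a gap (0.4 kcal/mol); what is counted is what the change of the kind of energy does to a pair's gap, not the error of the harmonic treatment.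

This pair's gap moves by 0.3 kcal/mol, within the allowance of 0.7 kcal/mol; and the order stands: the lower barrier is the 4-methylphenyl member's in electronic energy and in free energy.

How often such an estimate holds was counted on some computed cases of the class; for further cases it may hold less often.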